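Which bonds change when nitrous oxide meets this alkyne, and what sits at each reacting atom?

Take the drawing atom by atom, `[N-:7]=[N+:6]=[O:4].CC[C:8]#[C:5]C(=O)OC>>CC[c:8]1[n:7][n:6][o:4][c:5]1C(=O)OC`: a methyl ester group stands on C5, its carbonyl carbon bonded directly to that alkyne carbon, and an ethyl group stands on C8.

The step drawn here, read from left to right, is a 1,3-dipolar cycloaddition of nitrous oxide to an alkyne.

The left side holds two molecules. The first, `[N-:7]=[N+:6]=[O:4]`, is an open chain of three atoms with N6 in the middle; it carries a formal positive charge on N6 and a formal negative charge on N7, and O4 has none. The second, `CC[C:8]#[C:5]C(=O)OC`, holds the triple bond C5-C8.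

The right side holds one molecule, `CC[c:8]1[n:7][n:6][o:4][c:5]1C(=O)OC`, a ring of five atoms with no formal charge anywhere. The new bonds are O4-C5 and N7-C8: the oxygen end of the chain bonds to the carbon with the ester group, and its nitrogen end bonds to the carbon with the ethyl group. Two bonds form, and no bond breaks outright. O4-N6, double on the left, drops to a single bond. C5-C8, a triple bond on the left, is a ring bond on the right, and N6-N7, a double bond on the left, is a ring bond as well.

Throughout this class two molecules become one; both reaction energies are taken between the separate, relaxed molecules of the two sides, the reactant side's energy being taken off the product side's; geometries, harmonic frequencies and energies are all computed at B3LYP-D3(BJ)/def2-SVP in the gas phase.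

This step has an electronic reaction energy of -45.2 kcal/mol; with zero-point energy it stands at -41.8 kcal/mol: a correction of +3.4 kcal/mol.

The correction is a change in zero-point energy, the energy that every vibration keeps even at absolute zero: one molecule made from two has more vibrations than the two had together.

Over 22,029 computed steps of every class in which two molecules become one (up to 28 non-hydrogen atoms), +4.5 kcal/mol is the median correction, and from +3.4 kcal/mol to +5.6 kcal/mol lie four in five; without a class to go by, the estimate is the electronic reaction energy plus 4.5 kcal/mol, give or take 1.1 kcal/mol. That margin comes from the classes counted, most of them cycloadditions, and holds less often outside them.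

In this class by itself 56 steps are counted: a median correction of +3.5 kcal/mol, with four in five from +3.2 kcal/mol to +3.9 kcal/mol; the step told here stands inside that range.

For a further step of the class: add 3.5 kcal/mol to its electronic reaction energy to obtain the one with zero-point energy; margin 0.4 kcal/mol (how far that range reaches from its median); a margin here is on the correction alone, not on the reaction energy's own accuracy.

On this step the coarser rule gives -40.7 kcal/mol against -41.8 kcal/mol computed: 1.1 kcal/mol apart, inside the coarser rule's margin of 1.1 kcal/mol.

By the class's median, -45.2 kcal/mol plus 3.5 kcal/mol, the estimate for this step is -41.7 kcal/mol: a gap of 0.1 kcal/mol to the computed -41.8 kcal/mol, inside the class's margin of 0.4 kcal/mol; of the two the class's rule lands nearer.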